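Read as drawn, the reaction `COC(=O)[c:6]1c(=O)o[cH:9][cH:4][cH:1]1.C/[CH:5]=[CH:8]/Cl>>COC(=O)[C@@:6]12C(=O)O[C@@H:9]([CH:4]=[CH:1]1)[C@H:8](Cl)[C@H:5]2C` places a substituent or a heteroatom on each of the four carbons at which new bonds form. The step drawn here, read from left to right, is a Diels-Alder reaction of a 2-pyrone with an alkene. This discussion stays with what the drawing settles: connectivity, substituents and configuration.

The pyrone is a six-membered ring of five carbons and one oxygen. Its atoms run from C6 through the lactone carbonyl carbon and the ring oxygen to C9, then on through C4 and C1 back to C6. C6 carries the methyl ester group and has the lactone carbonyl carbon as a neighbour, so this reacting atom has two carbonyl carbons directly attached and bears no hydrogen. C9 carries one hydrogen and is bonded to the ring oxygen. C1 and C4, the two carbons that link C6 and C9 on the other side of the ring, each carry one hydrogen and no further group.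

The alkene has two reacting atoms. C5 carries the methyl group and one hydrogen, and C8 carries the chlorine and one hydrogen. As drawn, the methyl group and the chlorine stand trans across the C5-C8 double bond.

Two bonds form. C6-C5 joins the ester-bearing ring carbon to the methyl-bearing alkene carbon, and C9-C8 joins the oxygen-bearing ring carbon to the chlorine-bearing alkene carbon. No bond breaks in the drawing. The double bonds are redrawn around the two new bonds: C6-C1 drops to a single bond, C4-C9 drops to a single bond, C5-C8 drops to a single bond, and C1-C4 rises to a double bond. The lactone carbonyl and the ester group are drawn alike on both sides.

In the product, C6 and C9 are bridgeheads linked by three bridges of two atoms each: C1 and C4, now joined by a double bond; C5 and C8, bearing the methyl group and the chlorine; and the lactone carbonyl carbon with the ring oxygen. C6 is a quaternary carbon whose four neighbours are the ester carbon, the lactone carbonyl carbon, C1 and C5. C9 retains its hydrogen and has the ring oxygen, C4 and C8 as neighbours. Each of the four carbons C5, C6, C8 and C9 is drawn as a stereocentre in the product.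

At B3LYP-D3(BJ)/def2-SVP in the gas phase: electronic energies, counted from the complex of the two partners; a bond's progress is the share made of its change in Wiberg bond order between the path's two ends. 25.8 kcal/mol is the barrier, -16.9 kcal/mol the reaction energy. At the saddle point C6-C5 measures 2.29 Å (bond order 0.34) and C9-C8 measures 2.12 Å (bond order 0.43). On the mean the two forming bonds have come 40% of their way at the saddle point; the 181 steps of its class computed alike show a median of 40%, eight of ten between 37% and 43%: this step lies inside that span. Of these steps the half with a reaction energy of -14.4 kcal/mol or under has its saddle points at a median of 40%, the other half at 41%: within a point of each other: in this class the two halves do not part; this step is of the more downhill half. From class to class: of the 167 classes computed alike, the third whose median reaction energies are the most downhill (-107.9 kcal/mol to -35.0 kcal/mol) has its classes' saddle points at a median of 26%, the middle third 39%, the third at the uphill end (-7.8 kcal/mol to +38.4 kcal/mol) 51%; this step's class, at -14.4 kcal/mol, is of the middle third; for related steps textbooks know this direction, the more downhill the earlier the saddle point, as the Hammond postulate. On a next step of this step's class allow for 3 points to either side of the class's median: eight of ten or more of its steps lie within that. This step's reaction energy is better taken from ωB97M-V/def2-TZVP, which on the same geometries gives -25.6 kcal/mol. At ωB97M-V/def2-TZVP the median reaction energy for this step's class would be about -21 kcal/mol in place of -14.4 kcal/mol.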